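`C[C:2]#[N+:4][S-:8].C[C:7](C)=[CH:5]OC(F)(F)F`

On the left of this step a methyl group sits on C2 of `C[C:2]#[N+:4][S-:8]`, and two methyl groups sit on C7 of `C[C:7](C)=[CH:5]OC(F)(F)F`, whose other alkene carbon, C5, bears one hydrogen and a trifluoromethoxy group; on the right stands `C[C:2]1=[N:4][S:8][C:7](C)(C)[C@@H:5]1OC(F)(F)F`. As drawn, from left to right, this step is a 1,3-dipolar cycloaddition of a nitrile sulfide to an alkene.

The nitrile sulfide brings a chain of three atoms: C2, N4 and S8. As drawn, C2 and N4 are joined by a triple bond, N4 carries a formal positive charge and S8 carries a formal negative charge. The methyl group is the one substituent on this chain, and it stands on the carbon end. The alkene brings two atoms, C5 and C7, joined by a double bond. C7 carries no hydrogen. The oxygen of the trifluoromethoxy group stands directly on C5, and the three fluorines sit on the carbon beyond that oxygen.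

Two bonds form in this step. C2-C5 joins the carbon end of the chain to the alkene carbon that bears oxygen. S8-C7 joins the sulfur end to the alkene carbon that bears the two methyl groups. C2-N4 drops to a double bond, and C5-C7 drops to a single bond. The product has a new five-membered ring, made up of three atoms from the nitrile sulfide and two from the alkene, and it carries no formal charges. In that ring C5 is a stereocentre bearing hydrogen and the trifluoromethoxy group, and C7 bears both methyl groups next to sulfur.

Barriers from the separated molecules, in electronic energy, in the gas phase, on geometries optimised at B3LYP-D3(BJ)/def2-SVP. -1.8 kcal/mol: by so much this step's barrier moves from M06-2X/def2-TZVP, 14.5 kcal/mol, to ωB97M-V/def2-TZVP, 12.7 kcal/mol. Over 453 steps of the class, computed alike, that change has a median of -1.4 kcal/mol; its middle eight tenths run from -2.0 kcal/mol to -0.9 kcal/mol: this step lies inside that span. The barrier at M06-2X/def2-TZVP with the class's median added came within 0.6 kcal/mol of the barrier at ωB97M-V/def2-TZVP in eight of ten or more of these steps: allow for as much on a next step of the class. For this step too the sum came within the allowance: 13.1 kcal/mol, 0.4 kcal/mol from its barrier at ωB97M-V/def2-TZVP.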